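What can be read off the drawings before any energy is asked for? In `C[S-:2]` the sulfur S2 bears the formal negative charge and one methyl group. In `N#C[CH2:9][Br:6]` the carbon C9 bears two hydrogens, a cyano group and the bromine Br6. On the product side stand `C[S:2][CH2:9]C#N` and `[Br-:6]`. The bond S2-C9 forms and the bond C9-Br6 breaks, both in the same step.

How high should the saddle point lie? The forecaster reasoned that a polarizable sulfur anion, a weakly bound bromine and an open carbon should all keep the climb small. It thought that the cyano group would take up charge building on the carbon and so help further. The forecaster argued that the polar medium would stabilise the small ions more than the diffuse saddle point, so that some barrier should remain. For the reaction energy, the forecaster judged the new bond to sulfur stronger than the bond to bromine, and it thought bromide the better stabilised anion, so that the step should release energy.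

Before any number, what does it refer to? Here energies are given in electronic energy at ωB97M-V/def2-TZVP//B3LYP-D3(BJ)/ma-def2-SVP (with p functions on hydrogen) in a conductor-like polarizable continuum model of acetonitrile, unless something else is named, and a barrier is counted from the separated molecules; the geometries were optimised in that medium too. For the bare climb the calculation finds a barrier of 4.0 kcal/mol in electronic energy above the separated molecules at ωB97M-V/def2-TZVP//B3LYP-D3(BJ)/ma-def2-SVP (with p functions on hydrogen) in a conductor-like polarizable continuum model of acetonitrile. The blind forecast of 10.0 kcal/mol for the barrier in electronic energy above the separated molecules at ωB97M-V/def2-TZVP//B3LYP-D3(BJ)/ma-def2-SVP (with p functions on hydrogen) in a conductor-like polarizable continuum model of acetonitrile lies 6.0 kcal/mol over the calculated value. As for the two sides of the equation, the blind forecast of -16.0 kcal/mol for the reaction energy in electronic energy between the separate, relaxed molecules of the two sides at ωB97M-V/def2-TZVP//B3LYP-D3(BJ)/ma-def2-SVP (with p functions on hydrogen) in a conductor-like polarizable continuum model of acetonitrile lies 29.4 kcal/mol over the calculated value.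

What happens to the same saddle point when vibrations are counted? With zero-point energy, going from electronic energy to electronic energy with zero-point energy at B3LYP-D3(BJ)/ma-def2-SVP (with p functions on hydrogen) in a conductor-like polarizable continuum model of acetonitrile moves the barrier, counted from the separated molecules, by 0.1 kcal/mol, which counts as about the same. Next, going from electronic energy to enthalpy at B3LYP-D3(BJ)/ma-def2-SVP (with p functions on hydrogen) in a conductor-like polarizable continuum model of acetonitrile moves the barrier, counted from the separated molecules, by 0.2 kcal/mol, which counts as about the same. Which number answers once the thermal terms are complete? There, going from electronic energy to free energy (harmonic, 1 atm) at B3LYP-D3(BJ)/ma-def2-SVP (with p functions on hydrogen) in a conductor-like polarizable continuum model of acetonitrile raises the barrier, counted from the separated molecules, by 8.7 kcal/mol. The harmonic treatment can be doubted for soft vibrations. In the treatment after Grimme, the entropy of each vibration lies between that of a harmonic oscillator and that of a free rotor, closer to the rotor the softer the vibration, while zero-point energy and enthalpy stay harmonic. With it the optimised structures yield a barrier of 13.6 kcal/mol in free energy (low modes after Grimme, 1 atm) above the separated molecules at ωB97M-V/def2-TZVP//B3LYP-D3(BJ)/ma-def2-SVP (with p functions on hydrogen) in a conductor-like polarizable continuum model of acetonitrile. What remains to be fixed is the standard state, and with the other one comes a barrier of 11.7 kcal/mol in free energy (low modes after Grimme, 1 M) above the separated molecules at ωB97M-V/def2-TZVP//B3LYP-D3(BJ)/ma-def2-SVP (with p functions on hydrogen) in a conductor-like polarizable continuum model of acetonitrile.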